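`C[C:1]#[N+:8][CH2-:9].C/[CH:4]=[CH:5]/CC#N>>C[C:1]1=[N:8][CH2:9][C@@H:5](CC#N)[C@@H:4]1C`

`C[C:1]#[N+:8][CH2-:9].CCC/[CH:5]=[CH:4]/C>>CCC[C@@H:5]1[CH2:9][N:8]=[C:1](C)[C@H:4]1C`

The two reactions drawn here belong to one class: read from left to right, each is a 1,3-dipolar cycloaddition of a nitrile ylide to an alkene.

The cyanomethyl member and the propyl member start from the same nitrile ylide. In it, C1 carries a methyl group and is triple-bonded to N8, which has a positive charge; N8 also holds C9, a methylene end with a negative charge. The partner in each reaction is a trans alkene, with a methyl group on C4 and the varied group on C5. In both reactions two bonds form, C1-C4 and C9-C5, and none breaks. The C4-C5 double bond drops to a single bond. C1 and N8 stay joined, now by a double bond.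

One group is changed, and it sits directly on C5, an atom that gains a bond. The cyanomethyl member has a methylene there carrying a cyano group, with the cyano carbon one atom away from C5. The propyl member has a straight chain of three carbons there. Neither group gains or loses a bond as drawn. Each product is a five-membered cyclic imine, with the ring running through C1, N8, C9, C5 and C4. It carries methyl groups on C1 and C4, its C9 is a ring methylene, and the cyanomethyl or propyl group stays on C5.

At 1.0 kcal/mol or less a gap counts as too close to call; the two barriers have the same kind of zero: the separated molecules; the level B3LYP-D3(BJ)/def2-SVP and the gas phase apply to every barrier here; no structure is optimised anew for the other kind of energy: geometries and harmonic frequencies are those of B3LYP-D3(BJ)/def2-SVP; a zero-point-corrected energy holds the electronic energy and the zero-point energy of the harmonic vibrations.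

In electronic energy the barrier is 2.7 kcal/mol for the cyanomethyl member and 6.1 kcal/mol for the propyl member: the cyanomethyl member has the lower barrier, by 3.4 kcal/mol.

The barriers in the zero-point-corrected energy are 3.7 kcal/mol for the cyanomethyl member and 7.0 kcal/mol for the propyl member: the cyanomethyl member has the lower barrier, by 3.3 kcal/mol.

Between electronic energy and the zero-point-corrected energy the two barriers move by +1.0 kcal/mol (the cyanomethyl member) and +0.9 kcal/mol (the propyl member); the gap, the propyl member's barrier less the cyanomethyl member's, goes from +3.4 kcal/mol to +3.3 kcal/mol: a move of 0.1 kcal/mol.

For the 128 pairs counted in this class, which 130 reactions make up, a gap moves by 0.2 kcal/mol in the median where a barrier moves by 1.3 kcal/mol (sizes alone), and by 0.4 kcal/mol or less in eight pairs of ten; of the 94 pairs with a called gap in electronic energy the order is the same in the zero-point-corrected energy for 93, the other way round for none and too close to call for 1; the class's count takes in this pair too.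

Should a further pair of this class come up, the gap in the zero-point-corrected energy is estimated as the gap in electronic energy, plus or minus 0.4 kcal/mol in eight cases of ten; the barriers themselves move at least twice as far: 1.3 kcal/mol in the median against 0.2 kcal/mol; none of these numbers says how accurate the harmonic treatment is.

This pair's own move of the gap, 0.1 kcal/mol, lies within the 0.4 kcal/mol that covers eight cases of ten; the cyanomethyl member has the lower barrier in electronic energy and in the zero-point-corrected energy alike: the order holds.

How often such an estimate holds was counted on some computed cases of the class; for further cases it may hold less often.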